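Draw the two substrates side by side, `[CH2:5]=[C:2](OC)[O:4][CH2:7][C:1](=[CH2:6])C(=O)N(C)C` and `[CH2:6]=[C:1]([CH2:7][O:4][C:2](=[CH2:5])OC)COC(C)=O`, and start with the atoms that react. In each, C2 carries a methoxy group, is double-bonded to the methylene carbon C5, and is tied through O4 to C7. C7 is joined to C1, and C1 is double-bonded to the methylene carbon C6. Six atoms take part: C5, C2, O4, C7, C1 and C6. C5-C6 forms and O4-C7 breaks.

The one change sits on C1, which neither makes nor breaks a bond as drawn but stands next to both C6 and C7. In the dimethylcarbamoyl member the carbonyl carbon of the group is bonded straight to C1. In the acetoxymethyl member a methylene carbon stands between C1 and the acetate oxygen.

The forecaster reasoned that a group on this central allyl carbon would have a nearly neutral electronic effect on the transition state. It argued that the dimethylcarbamoyl carbonyl would stabilise the reactant through conjugation with the double bond at C1, and that part of this conjugation would be lost on the way up. The forecaster thought that the saturated carbon would insulate the acetoxymethyl group from the double bond. It concluded that the dimethylcarbamoyl member would have the higher barrier and the acetoxymethyl member the lower one.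

Barriers are counted from the reactant at its lowest located minimum; unless something else is named they are given in electronic energy, in the gas phase, at ωB97M-V/def2-TZVP//B3LYP-D3(BJ)/def2-SVP. The blind forecast that the acetoxymethyl member would have the lower barrier does not hold: the barrier in electronic energy above the reactant at its lowest located minimum at ωB97M-V/def2-TZVP//B3LYP-D3(BJ)/def2-SVP in the gas phase for the dimethylcarbamoyl member, 21.8 kcal/mol, is lower than that for the acetoxymethyl member, 23.9 kcal/mol. On the size of the gap, the blind forecast of 1.5 kcal/mol for the gap by which the acetoxymethyl member would lie below the other, both barriers taken in electronic energy above the reactant at its lowest located minimum at ωB97M-V/def2-TZVP//B3LYP-D3(BJ)/def2-SVP in the gas phase, came out 3.6 kcal/mol too large. Going from the dimethylcarbamoyl group to the acetoxymethyl group on C1, the barrier in electronic energy above the reactant at its lowest located minimum at ωB97M-V/def2-TZVP//B3LYP-D3(BJ)/def2-SVP in the gas phase of the acetoxymethyl member lies 2.1 kcal/mol above that of the dimethylcarbamoyl member.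

Now for what happens at the transition states. The charges are IAO charges and the bond orders are of Wiberg's kind, in the IAO basis, at B3LYP-D3(BJ)/def2-SVP. The transition state is early in both members. The two members are about the same in the mean share of their change in bond order that the two forming and breaking bonds have made and the charge on C5, all at the transition state.

C1 is joined to C7, which gives up its bond to O4, and to C6, which takes the new bond to C5. The question for a chemist is how each member shares out the work between these two bonds. At the transition state of the dimethylcarbamoyl member, O4-C7 and C5-C6 are about equally far along. Turning to the other group, O4-C7 is further along than C5-C6 at the transition state of the acetoxymethyl member. As one measure of how evenly the two bonds move, the synchronicity at the transition state of the acetoxymethyl member, 0.75, is smaller than that at the transition state of the dimethylcarbamoyl member, 0.94.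

Next, the atoms at the reacting ends. At the methylene carbon that takes the new bond, the charge on C6 at the transition state of the dimethylcarbamoyl member, -0.20 e, is more positive than that at the transition state of the acetoxymethyl member, -0.23 e. On the two atoms of the breaking bond, the dimethylcarbamoyl member has a charge of -0.42 e on O4 at the transition state of the dimethylcarbamoyl member and a charge of -0.09 e on C7. The acetoxymethyl member has a charge of -0.44 e on O4 at the transition state of the acetoxymethyl member and a charge of -0.11 e on C7.

Both reactions end in a methyl ester on a chain with a new terminal double bond at C1. For the end of the step, the reaction energy in electronic energy between the separate, relaxed molecules of the two sides at ωB97M-V/def2-TZVP//B3LYP-D3(BJ)/def2-SVP in the gas phase for the acetoxymethyl member, -37.4 kcal/mol, is higher than that for the dimethylcarbamoyl member, -39.1 kcal/mol. For the level that supplied the geometries, the barrier in electronic energy above the reactant at its lowest located minimum at B3LYP-D3(BJ)/def2-SVP in the gas phase for the dimethylcarbamoyl member, 18.0 kcal/mol, and that for the acetoxymethyl member, 18.9 kcal/mol, are about the same.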